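Before any number, what does the drawing itself say? The reaction is `C1CC1[C:8]#[N+:5][O-:1].O=C/[CH:7]=[CH:3]/C(F)(F)F>>O=C[C@@H:7]1[O:1][N:5]=[C:8](C2CC2)[C@H:3]1C(F)(F)F`. The partner `[O-:1][N+:5]#[C:8]C1CC1` carries a cyclopropyl ring on C8, and the partner `O=C/[CH:7]=[CH:3]/C(F)(F)F` has an aldehyde group on C7 and a trifluoromethyl group on C3. In the other member the alkene partner is `O=C/[CH:7]=[CH:3]/c1ccco1`, with a 2-furyl ring on C3. Two bonds form, C8-C3 and O1-C7, and a ring of five atoms closes. The varied group therefore sits directly on an atom that receives a new bond.

What should such a change do? The forecaster reasoned that the trifluoromethyl group would pull electron density away and make C3 a better acceptor for C8. The forecaster argued that the furyl ring would donate into the alkene and leave C3 less electrophilic. It also reasoned that conjugation would stabilize the furyl reactant, and that this conjugation would be lost as C3 becomes tetrahedral. The forecaster expected the trifluoromethyl member to have the lower barrier, with the gap set mainly by these effects.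

Barriers are counted from the separated molecules; unless something else is named they are given in electronic energy, in the gas phase, at ωB97M-V/def2-TZVP//B3LYP-D3(BJ)/def2-SVP. The blind forecast that the trifluoromethyl member would have the lower barrier holds: the barrier in electronic energy above the separated molecules at ωB97M-V/def2-TZVP//B3LYP-D3(BJ)/def2-SVP in the gas phase for the 2-furyl member, 11.8 kcal/mol, is higher than that for the trifluoromethyl member, 6.7 kcal/mol. On the size of the gap, the blind forecast of 2.5 kcal/mol for the gap by which the trifluoromethyl member would lie below the other, both barriers taken in electronic energy above the separated molecules at ωB97M-V/def2-TZVP//B3LYP-D3(BJ)/def2-SVP in the gas phase, came out 2.6 kcal/mol too small. In the calculation, the barrier in electronic energy above the separated molecules at ωB97M-V/def2-TZVP//B3LYP-D3(BJ)/def2-SVP in the gas phase of the 2-furyl member lies 5.1 kcal/mol above that of the trifluoromethyl member. A sceptic asks to see a second level. The barrier in electronic energy above the separated molecules at B3LYP-D3(BJ)/def2-SVP in the gas phase for the trifluoromethyl member, 0.8 kcal/mol, is lower than that for the 2-furyl member, 7.7 kcal/mol.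

What do the two transition states look like? The varied group stands on C3. The bond to ask about next is C8-C3. C8-C3 at the transition state of the 2-furyl member, 2.06 Å, is shorter than that bond at the transition state of the trifluoromethyl member, 2.14 Å. And O1-C7, the other new bond? The optimised structures have an O1-C7 distance of 2.31 Å at the transition state of the trifluoromethyl member and an O1-C7 distance of 2.28 Å at the transition state of the 2-furyl member.

How evenly do the two new bonds change? By bond order is meant the Wiberg bond order in the IAO basis, at B3LYP-D3(BJ)/def2-SVP. The two members are about the same in the mean share of their change in bond order that the two forming bonds have made and the synchronicity, all at the transition state. As for the place on the path, the transition state is early in both members.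

Where does the step end? The reaction energy in electronic energy between the separate, relaxed molecules of the two sides at ωB97M-V/def2-TZVP//B3LYP-D3(BJ)/def2-SVP in the gas phase for the 2-furyl member, -41.6 kcal/mol, is higher than that for the trifluoromethyl member, -49.5 kcal/mol.

And the C8-C3 distance at the transition state: how does it go with the barrier in this pair?

In this pair the lower barrier in electronic energy above the separated molecules at ωB97M-V/def2-TZVP//B3LYP-D3(BJ)/def2-SVP in the gas phase goes with the longer C8-C3 distance at the transition state.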